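`N#Cc1ccc([C@@H:4]2[CH2:5][C:9](=O)[CH2:8]2)cc1`

C5-C4 and C8-C9 are the two bonds that break, while C5-C9 and C4-C8 each rise to a double bond, in the reaction `N#Cc1ccc([C@@H:4]2[CH2:5][C:9](=O)[CH2:8]2)cc1>>N#Cc1ccc([CH:4]=[CH2:8])cc1.O=[C:9]=[CH2:5]`. One neutral molecule gives two neutral molecules, and no atom gains a new neighbour. The reactant, `N#Cc1ccc(C2CC(=O)C2)cc1`, is a cyclobutanone: a four-membered carbocycle with a ketone carbonyl as one of its ring members. An aryl group sits on the ring carbon opposite the carbonyl carbon, and the two remaining ring members are methylene groups. The aryl group is a benzene ring with a cyano group para to its link to the four-membered ring.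

In the labelled drawing, `N#Cc1ccc([C@@H:4]2[CH2:5][C:9](=O)[CH2:8]2)cc1`, C9 is the carbonyl carbon, C4 is the ring carbon that carries the aryl group and one hydrogen, and C5 and C8 are the methylene carbons. Each methylene carbon is bonded to both C4 and C9. The ring therefore runs C4, C5, C9, C8 and back to C4. The substituents on the reacting atoms are few: the aryl group on C4, the carbonyl oxygen on C9, and hydrogens on the rest. The cyano group stands on the benzene ring, away from all four reacting atoms.

One product is the ketene `[CH2:5]=[C:9]=O`, made up of C5, C9 and the oxygen. The oxygen stays on C9, which now stands between the oxygen and C5, and C5 is the methylene end with its two hydrogens. The other product is `[CH2:8]=[CH:4]c1ccc(C#N)cc1`, an alkene made up of C4 and C8. The aryl group stays on C4, along with its hydrogen, and C8 is the terminal methylene end. The benzene ring and its para cyano group pass into this alkene unchanged, so the cyano group ends up on the aryl group of the alkene and the ketene carries no aryl group.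

As drawn, this reaction is a [2+2] cycloreversion of a cyclobutanone to a ketene and an alkene; a card of that class is counted over 32 such reactions that we have computed ourselves, each with a path that joins its two ends; all of them start from a 2-substituted cyclobutanone or a 3-substituted cyclobutanone. Energies are electronic energies at ωB97M-V/def2-TZVP//B3LYP-D3(BJ)/def2-SVP in the gas phase; a barrier counts from the minimum at the reactant end of the path. The card's barriers have a median of 55.2 kcal/mol; eight of ten lie between 49.3 kcal/mol and 58.6 kcal/mol. Tried on its own members, each left out in turn, the median of the others misses the calculated barrier by 3.6 kcal/mol on the mean; 41% of these estimates lie within two kcal/mol. For this reaction the estimate, the median of the other members, is 55.3 kcal/mol. Computed for this reaction itself, the barrier is 49.8 kcal/mol. Against the card's middle eight tenths this barrier lies inside the span. The estimate came out 5.5 kcal/mol too high, a miss larger than the card's mean error of 3.6 kcal/mol. At the saddle point, for C5-C4 the card's middle eight tenths run from 2.46 Å to 2.65 Å, the card's estimate is 2.58 Å, the calculated length 2.77 Å; for C8-C9 the card's middle eight tenths run from 1.68 Å to 1.81 Å, the card's estimate is 1.73 Å, the calculated length 1.73 Å. As judged by how far its bonds have changed, the saddle point is central.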